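On seeing `COC(OC)/[CH:3]=[CH:5]/[CH2:6][CH2:2]/[CH:4]=[CH:9]/C` beside `COC(OC)[C@@H:3]([C@H:9](C)[CH:4]=[CH2:2])[CH:5]=[CH2:6]`, the forecaster thought of a sigmatropic shift within a chain of six carbon atoms. The drawn structures say what has to happen. C2-C6, the saturated link in the middle of the chain, breaks. C9-C3 forms between the two outer alkene carbons. C9 bears a methyl group and C3 bears the dimethoxymethyl group. In the reactant both double bonds lie inside the chain, and in the product both stand as vinyl groups at its ends.

The forecaster reasoned that trading two internal alkenes for two terminal ones should cost energy. It reasoned that a reaction of this kind should have its transition state displaced toward the product. The new bond was therefore expected to be rather short at the saddle point, while the old bond was expected to be stretched beyond a normal single bond. The forecaster argued that the two substituents on the termini would stabilise the allyl-like fragments, and that both partial bonds would lengthen as a result. For the barrier, the forecaster assumed the value of the unsubstituted parent rearrangement as a base, and it thought that the unfavourable energy balance should add something to it.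

In the calculation the reacting atoms form a ring of six atoms at the transition state, in a chair shape, and the path runs in one stage. The saddle point carries a single imaginary frequency of 479i cm-1. Geometry comes next, beginning with the bond that is made. The optimised structure has C9-C3 measuring 2.12 Å at the transition state, against C9-C3 measuring 1.56 Å at the product end of the path. For this distance, the blind forecast of 2.05 Å for C9-C3 at the transition state is 0.07 Å shorter than the calculated value and counts as a hit. The bond that is given up starts as C2-C6 measuring 1.55 Å at the reactant end of the path, and the saddle point shows C2-C6 measuring 2.16 Å at the transition state. The forecast of 2.20 Å for C2-C6 is 0.04 Å longer than the calculated value and counts as a hit.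

Lengths alone do not say where on the way from reactant to product the saddle point lies, and bond orders are the tool for that question. A word on definitions: by bond order is meant the Wiberg bond order in the IAO basis, by charge the IAO charge, at B3LYP-D3(BJ)/def2-SVP. The two partial bonds appear as C9-C3 with a bond order of 0.46 at the transition state and C2-C6 with a bond order of 0.40. The four bonds of the two allyl units come in pairs: C4-C2 with a bond order of 1.50 and C6-C5 with a bond order of 1.50, then C9-C4 with a bond order of 1.38 and C5-C3 with a bond order of 1.38. Expressed as progress, C9-C3 stands at 48% of its change in bond order, and C2-C6 stands at 59% of its change in bond order. On average the two forming and breaking bonds stand at 54% of their change in bond order. As to the position of the saddle point, the blind forecast that the transition state would be late does not hold: the saddle point is central.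

The energies remain. Throughout, energies are given in free energy (low modes after Grimme, 1 atm) at M06-2X/def2-TZVP//B3LYP-D3(BJ)/def2-SVP in the gas phase, unless something else is named, and a barrier is counted from the reactant at its lowest located minimum. The balance between the two sides is a reaction energy of 4.0 kcal/mol in free energy (low modes after Grimme, 1 atm) between the separate, relaxed molecules of the two sides at M06-2X/def2-TZVP//B3LYP-D3(BJ)/def2-SVP in the gas phase. The climb to the chair comes out as a 38.7 kcal/mol barrier in free energy (low modes after Grimme, 1 atm) above the reactant at its lowest located minimum at M06-2X/def2-TZVP//B3LYP-D3(BJ)/def2-SVP in the gas phase. Concerning that height, the blind forecast of 38.0 kcal/mol for the barrier in free energy (low modes after Grimme, 1 atm) above the reactant at its lowest located minimum at M06-2X/def2-TZVP//B3LYP-D3(BJ)/def2-SVP in the gas phase lies 0.7 kcal/mol under the calculated value and counts as a hit.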